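`C/[N+:2]([O-:8])=[CH:3]/C1CC1.NC(=O)[CH:5]=[CH2:7]>>C[N:2]1[O:8][CH2:7][C@@H:5](C(N)=O)[C@@H:3]1C1CC1`

`C/[CH:3]=[N+:2](/C)[O-:8].NC(=O)[CH:5]=[CH2:7]>>C[C@@H:3]1[N:2](C)[O:8][CH2:7][C@H:5]1C(N)=O`

The two reactions drawn here belong to one class: read from left to right, each is a 1,3-dipolar cycloaddition of a nitrone to an alkene.

The cyclopropyl member and the methyl member share the same alkene, acrylamide, and the same core in the nitrone. N2 carries a methyl group and a formal positive charge, O8 is attached to N2 and carries a formal negative charge, and N2 is double-bonded to C3, which has one hydrogen. In the alkene, C5 holds the carbamoyl group and one hydrogen, and C7 is the methylene end. In both reactions two bonds form: C3-C5 and O8-C7. C3-N2 drops to a single bond, and C5-C7 drops to a single bond. The formal charges on N2 and O8 are gone in the product. The one change sits on C3: the cyclopropyl member has a cyclopropyl group there, attached through one carbon of its three-membered ring, and the methyl member has a methyl group. C3 gains a bond in the reaction, so the varied group stands directly on a bond-forming carbon. Each product is an isoxazolidine, a saturated five-membered ring running N2, O8, C7, C5, C3. It has the methyl group on N2, the carbamoyl group on C5 and the varied group on C3. C3 and C5 are drawn as defined stereocentres.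

The numbers compared are barriers at B3LYP-D3(BJ)/def2-SVP in the gas phase; no structure is optimised anew for the other kind of energy: geometries and harmonic frequencies are those of B3LYP-D3(BJ)/def2-SVP; at 1.0 kcal/mol or less a gap counts as too close to call; the zero of both barriers is the separated molecules; to get the zero-point-corrected energy, the harmonic vibrations' zero-point energy is added to the electronic energy.

For the cyclopropyl member the barrier in electronic energy is 2.0 kcal/mol, for the methyl member it is 3.2 kcal/mol; between the two lies a gap of 1.2 kcal/mol, the cyclopropyl member being the lower.

In the zero-point-corrected energy the calculation gives 4.0 kcal/mol for the cyclopropyl member and 5.4 kcal/mol for the methyl member: the two lie 1.4 kcal/mol apart, and the cyclopropyl member has the lower barrier.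

The change from electronic energy to the zero-point-corrected energy moves the cyclopropyl member's barrier by +2.0 kcal/mol and the methyl member's by +2.2 kcal/mol; taken as the methyl member's barrier less the cyclopropyl member's, the gap is +1.2 kcal/mol in electronic energy and +1.4 kcal/mol in the zero-point-corrected energy, a move of 0.2 kcal/mol.

Over 161 counted pairs, made of 208 reactions of this class, the same change of the kind of energy moves a barrier by 1.6 kcal/mol in the median and a pair's gap by 0.2 kcal/mol, sizes without sign; eight of ten gaps move by 0.4 kcal/mol or less; among the 97 pairs with a called gap in electronic energy the order is the same in the zero-point-corrected energy for 88, the other way round for none and too close to call for 9; this pair is among those counted.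

With a further pair of the class in view, the gap in electronic energy carries over to the zero-point-corrected energy as it is, within 0.4 kcal/mol in eight cases of ten; a barrier by itself moves by 1.6 kcal/mol in the median, at least twice as far as a gap (0.2 kcal/mol); the 0.4 kcal/mol comes from the spread of the gaps' moves and holds nothing of the error of the harmonic treatment.

This pair's own move of the gap, 0.2 kcal/mol, lies within the 0.4 kcal/mol of eight in ten; the pair's order holds: the cyclopropyl member has the lower barrier in electronic energy and in the zero-point-corrected energy.

How often such an estimate holds was counted on some computed cases of the class; for further cases it may hold less often.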